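Let us stand at the reactant end of the path, with both molecules still drawn as they come. On the left of the board we have `C[N-:5][N+:3]#[C:2]C(F)(F)F`, a chain of three reacting atoms, C2, N3 and N5. C2 carries the trifluoromethyl group, N5 carries a methyl group and the formal negative charge, and N3 between them carries the formal positive charge. On the right we have `CC(C)[C:6]#[CH:8]`, an alkyne in which C6 bears the isopropyl group and C8 bears only a hydrogen.

The product is `CC(C)[c:6]1[c:2](C(F)(F)F)[n:3][n:5](C)[cH:8]1`. Reading the labels across, C2-C6 forms and N5-C8 forms, so a ring closes, and as drawn it has five members. The drawn triple bond C2-N3 drops to a double bond, and C6-C8 is a triple bond on the left and part of the ring on the right. This pairing of ends puts the isopropyl carbon next to the carbon with the trifluoromethyl group.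

What do we want to know as we walk along? How far apart are the ends where the stretch of bond change opens, and what has the energy done by then? Where on that stretch does the transition state lie, and how high is it? And how do the two new bonds stand relative to one another at that point?

We need our conventions on the board: charges are IAO charges and bond orders are Wiberg bond orders in the IAO basis. For the energies, what follows is electronic energy at B3LYP-D3(BJ)/def2-SVP in the gas phase wherever nothing else is named, with each barrier counted from the complex of the two partners.

Now we look at the two gaps between the ends of the chain and the ends of the alkyne. 1% into the stretch of the path in which the bonds change, the electronic energy at B3LYP-D3(BJ)/def2-SVP in the gas phase stands at 7.4 kcal/mol above the complex of the two partners; C2-C6 is 2.62 Å long (bond order 0.07), N5-C8 is 2.65 Å long (0.07).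

Next we look for the top. In the calculation, the transition state lies at 22% of the stretch of the path in which the bonds change. For the height of that top we write down a barrier in electronic energy above the complex of the two partners at B3LYP-D3(BJ)/def2-SVP in the gas phase that comes to 9.9 kcal/mol. Beside it, on the same geometries, we note a barrier in electronic energy above the complex of the two partners at ωB97M-V/def2-TZVP//B3LYP-D3(BJ)/def2-SVP in the gas phase that comes to 12.4 kcal/mol.

How do we place this saddle point by the bonds themselves? Here judged by how far the bond changes have come, the transition state is early. As for the two new bonds, at the transition state, C2-C6 and N5-C8 are about equally far along. Is there anything on the way that would divide the route into parts? By the computed profile, the path has a single stage.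

What remains is the product end, where we look at the same two contacts once the ring is there. 98% into the stretch of the path in which the bonds change, the electronic energy at B3LYP-D3(BJ)/def2-SVP in the gas phase stands at 85.6 kcal/mol below the complex of the two partners; C2-C6 is 1.49 Å long (bond order 1.22), N5-C8 is 1.44 Å long (1.19).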